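`O=[S@:9]1[O:1][CH2:5][CH:3]=[CH:4][C@@H:2]1c1ccccn1`

Start with the ring, since that is what a chemist reads first. It has six atoms, in the order S9, O1, C5, C3, C4, C2 and back to S9. C2 carries the pyridine ring, attached through the carbon next to the pyridine nitrogen, and C2 is bonded directly to S9. S9 carries a second oxygen outside the ring, as a sulfur-oxygen double bond. O1 sits between S9 and the methylene carbon C5. The ring's carbon-carbon double bond lies between C3 and C4, with C3 next to C5 and C4 next to C2.

The reaction as drawn is `O=[S@:9]1[O:1][CH2:5][CH:3]=[CH:4][C@@H:2]1c1ccccn1>>O=[S:9]=[O:1].c1ccc(/[CH:2]=[CH:4]\[CH:3]=[CH2:5])nc1`. As drawn, from left to right, this step is a retro-hetero-Diels-Alder loss of sulfur dioxide from a sultine to a diene.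

Comparing the two sides, C2-S9 breaks and C5-O1 breaks, and the ring of six atoms comes apart into two molecules. Sulfur leaves with both of its oxygens, so O1-S9 rises to a double bond. The four carbons C2, C4, C3 and C5 stay joined as a chain, with the pyridine ring still on C2. In that chain, C2-C4 rises to a double bond, C3-C5 rises to a double bond, and C4-C3 drops to a single bond.

For the energies that come next, barriers are counted from the minimum at the reactant end of the path; unless something else is named they are given in electronic energy, in the gas phase, at B3LYP-D3(BJ)/def2-SVP. Throughout, bond orders are Wiberg bond orders in the IAO basis.

The atoms to watch on the climb are C2, S9, C5 and O1: 25% into the stretch of the path in which the bonds change, the electronic energy at B3LYP-D3(BJ)/def2-SVP in the gas phase stands at 10.0 kcal/mol above the minimum at the reactant end of the path; C2-S9 is 2.17 Å long (bond order 0.60), C5-O1 is 1.49 Å long (0.88).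

Where does the transition state lie? The transition state lies at 53% of the stretch of the path in which the bonds change.

How high is that point? The climb to it is a barrier in electronic energy above the minimum at the reactant end of the path at B3LYP-D3(BJ)/def2-SVP in the gas phase that comes to 22.9 kcal/mol. Beside it stands a barrier in electronic energy above the minimum at the reactant end of the path at ωB97M-V/def2-TZVP//B3LYP-D3(BJ)/def2-SVP in the gas phase that comes to 28.6 kcal/mol.

How far have C2-S9 and C5-O1 gone by then? The two breaking bonds have made 58% of their change in bond order at the transition state, on average: by that measure (under 40% early, over 60% late) it is central; where it lies on the way, in per cent of the stretch, is another measure. The path runs in one stage.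

On the other side of the transition state, the same two bonds are the ones to read: 76% into the stretch of the path in which the bonds change, the electronic energy at B3LYP-D3(BJ)/def2-SVP in the gas phase stands at 17.9 kcal/mol above the minimum at the reactant end of the path; C2-S9 is 2.56 Å long (bond order 0.15), C5-O1 is 2.30 Å long (0.13). At 76% of that stretch the path is not yet at its end: the energy there lies 8.4 kcal/mol above the minimum at the product end of the path. The step as a whole carries a reaction energy of 9.5 kcal/mol in electronic energy between the minima at the two ends of the path at B3LYP-D3(BJ)/def2-SVP in the gas phase.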